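As drawn, the diene `[CH2:5]=[CH:4]/[CH:2]=[CH:7]/COC` carries a methoxymethyl group on C7, while its other terminus, C5, is an unsubstituted methylene end. In the alkene `[CH2:1]=[CH:6][N+](=O)[O-]` the nitro group sits on C6 and C1 is again a bare methylene end. The product `COC[C@@H:7]1[CH:2]=[CH:4][CH2:5][CH2:1][C@H:6]1[N+](=O)[O-]` is a cyclohexene in which the two substituted carbons are neighbours. C5-C1 forms and C7-C6 forms, C4-C2 rises to a double bond, and C5-C4, C2-C7 and C1-C6 each drop to a single bond. At the transition state the reacting atoms form a ring of six atoms, in the exo arrangement.

The forecaster reasoned that the nitro group would make the alkene a strong partner for the diene, so that the barrier should lie below that of the unsubstituted parent reaction. It expected the methoxymethyl arm to contribute only weak donation. The forecaster thought that bringing the diene into its closed form would add a cost of its own. For the reaction energy it reasoned that the trade of two pi bonds for two sigma bonds should release a great deal of energy, and it expected the substituted ring to take a little of that back.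

A convention is needed before any value is quoted: unless something else is named, an energy here is an electronic energy at ωB97M-V/def2-TZVP on geometries from B3LYP-D3(BJ)/def2-SVP in the gas phase, and a barrier is counted from the separated molecules. For this saddle point the calculation gives a 12.5 kcal/mol barrier in electronic energy above the separated molecules at ωB97M-V/def2-TZVP//B3LYP-D3(BJ)/def2-SVP in the gas phase. On the height of the climb, the blind forecast of 16.0 kcal/mol for the barrier in electronic energy above the separated molecules at ωB97M-V/def2-TZVP//B3LYP-D3(BJ)/def2-SVP in the gas phase was 3.5 kcal/mol too high. The two sides of the equation are separated by a -51.2 kcal/mol reaction energy in electronic energy between the separate, relaxed molecules of the two sides at ωB97M-V/def2-TZVP//B3LYP-D3(BJ)/def2-SVP in the gas phase. The blind forecast of -38.0 kcal/mol for the reaction energy in electronic energy between the separate, relaxed molecules of the two sides at ωB97M-V/def2-TZVP//B3LYP-D3(BJ)/def2-SVP in the gas phase was 13.2 kcal/mol too high.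

The same saddle point can be quoted in other kinds of energy. With vibrations included, going from electronic energy to electronic energy with zero-point energy at B3LYP-D3(BJ)/def2-SVP in the gas phase raises the barrier, counted from the separated molecules, by 2.2 kcal/mol. For the thermal step, going from electronic energy to enthalpy at B3LYP-D3(BJ)/def2-SVP in the gas phase raises the barrier, counted from the separated molecules, by 1.2 kcal/mol. The harmonic free energy yields a 28.2 kcal/mol barrier in free energy (harmonic, 1 atm) above the separated molecules at ωB97M-V/def2-TZVP//B3LYP-D3(BJ)/def2-SVP in the gas phase. In the treatment of low modes after Grimme, the entropy of each vibration is placed between that of a harmonic oscillator and that of a free rotor, closer to the rotor the softer the vibration, while zero-point energy and enthalpy stay harmonic. Treated this way, the step has a 28.8 kcal/mol barrier in free energy (low modes after Grimme, 1 atm) above the separated molecules at ωB97M-V/def2-TZVP//B3LYP-D3(BJ)/def2-SVP in the gas phase. Changing the standard state leads to a 26.9 kcal/mol barrier in free energy (low modes after Grimme, 1 M) above the separated molecules at ωB97M-V/def2-TZVP//B3LYP-D3(BJ)/def2-SVP in the gas phase.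

There remains the starting point of the count. Taken from the other zero, the computed value is a 16.7 kcal/mol barrier in electronic energy above the complex of the two partners at ωB97M-V/def2-TZVP//B3LYP-D3(BJ)/def2-SVP in the gas phase.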